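In `C1CC1[N+:3](=[CH2:8])[O-:5].CO[C:1]#[CH:7]>>CO[C:1]1=[CH:7][O:5][N:3](C2CC2)[CH2:8]1` two bonds have to be made, C8-C1 and O5-C7. As drawn, from left to right, this step is a 1,3-dipolar cycloaddition of a nitrone to an alkyne. The nitrone `[CH2:8]=[N+:3]([O-:5])C1CC1` contributes three reacting atoms: the methylene carbon C8, the nitrogen N3 and the oxygen O5. C8 carries two hydrogens and is joined to N3 by a double bond. N3 bears the formal positive charge and, as its third substituent, a cyclopropyl group, a three-membered carbon ring that takes no part in the bond changes. O5, bound to N3, bears the formal negative charge. The alkyne `[CH:7]#[C:1]OC` contributes two reacting atoms, C1 and C7, joined by a triple bond. C1 carries a methoxy group, attached through its oxygen, and C7 is the terminal carbon with one hydrogen. The two ends of the alkyne therefore differ, and the labels say which end meets which end of the nitrone: the methylene carbon C8 bonds to the methoxy-bearing C1, and the oxygen O5 bonds to the hydrogen-bearing C7. C8-N3 drops to a single bond, and C1-C7 drops to a double bond. At the saddle point the reacting atoms form a ring of five atoms. The product `CO[C:1]1=[CH:7][O:5][N:3](C2CC2)[CH2:8]1` contains a five-membered ring closed by the two new bonds. Its ring double bond carries the methoxy group on C1 and O5 on C7, C8 is a methylene link between N3 and C1, and N3 and O5 are uncharged, with the cyclopropyl group still on N3. Both barriers are electronic energies in the gas phase, counted from the separated molecules, on geometries from B3LYP-D3(BJ)/def2-SVP. The barrier of this step: 14.9 kcal/mol at B3LYP/def2-SVP; 9.3 kcal/mol at B3LYP-D3(BJ)/def2-SVP; the move, -5.6 kcal/mol. Over 194 steps of the class, computed alike, that change has a median of -7.7 kcal/mol; its middle eight tenths run from -9.1 kcal/mol to -6.1 kcal/mol: this step lies over the upper end of that span. In eight of ten or more of these steps the class's median, added to the barrier at B3LYP/def2-SVP, gave the barrier at B3LYP-D3(BJ)/def2-SVP to within 1.6 kcal/mol: on a next step of the class computed alike allow for that much. On this step itself 14.9 kcal/mol with the median added gives 7.2 kcal/mol, 2.1 kcal/mol from the 9.3 kcal/mol at B3LYP-D3(BJ)/def2-SVP: outside that allowance; with nothing added the two barriers lie 5.6 kcal/mol apart; this step is itself among the 194 steps counted.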